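`Cl/[CH:1]=[CH:3]\[CH:6]=[CH2:8].FC(F)[CH:9]=[O:2]`

Six atoms form the ring in which the bonds change, C1, C3, C6 and C8 of the diene and C9 and O2 of the aldehyde, in the step `Cl/[CH:1]=[CH:3]\[CH:6]=[CH2:8].FC(F)[CH:9]=[O:2]>>FC(F)[C@H:9]1[C@@H:1](Cl)[CH:3]=[CH:6][CH2:8][O:2]1`. The step drawn here, read from left to right, is a hetero-Diels-Alder reaction of a diene with a heterodienophile. C1 carries the chlorine, and C9 carries the difluoromethyl group. C1-C9 forms and C8-O2 forms, so a six-membered ring containing one oxygen closes. C3-C6 rises to a double bond, and C1-C3, C6-C8 and C9-O2 each drop to a single bond. The saddle point on this path is exo.

How high is the barrier of this step? From which starting point is it counted, and how far does that choice move the number? What do other methods give on the same structures, and what does a continuum solvent do to it?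

What follows is electronic energy at ωB97M-V/def2-TZVP on geometries from B3LYP-D3(BJ)/def2-SVP in the gas phase, with each barrier counted from the separated molecules, wherever nothing else is named. On that convention the step faces a barrier of 27.7 kcal/mol at ωB97M-V/def2-TZVP//B3LYP-D3(BJ)/def2-SVP in the gas phase, in electronic energy, above the separated molecules. Two molecules enter this step, and the count has two possible starting points: the separated molecules, and the complex that the two partners form at the reactant end of the path. The second starting point gives a barrier of 27.9 kcal/mol at ωB97M-V/def2-TZVP//B3LYP-D3(BJ)/def2-SVP in the gas phase, in electronic energy, above the complex of the two partners. How far apart do the two zeros stand at the method that produced the geometries? Counted from the complex of the two partners the barrier in electronic energy at B3LYP-D3(BJ)/def2-SVP in the gas phase is 3.0 kcal/mol higher than counted from the separated molecules. Keep basis-set superposition in mind: with a double-zeta basis, partners that sit close use each other's basis functions, so the complex and the saddle point both come out a few kcal/mol too low relative to the separated molecules.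

The next question concerns the method, with the structures held fixed. Level after level on the same structures (the saddle point and the minima on both sides, from B3LYP-D3(BJ)/def2-SVP), the barrier in electronic energy above the separated molecules in the gas phase reads 20.7 kcal/mol at B3LYP-D3(BJ)/def2-SVP, 25.5 kcal/mol at B3LYP-D3(BJ)/def2-TZVP, 25.4 kcal/mol at M06-2X/6-311+G(d,p), 25.8 kcal/mol at ωB97X-D/def2-SVP and 27.7 kcal/mol at ωB97M-V/def2-TZVP. Each of these values can also be set against the geometry's own method. One comparison stays within the same functional: from B3LYP-D3(BJ)/def2-SVP to B3LYP-D3(BJ)/def2-TZVP//B3LYP-D3(BJ)/def2-SVP the barrier, counted from the separated molecules, rises by 4.8 kcal/mol; both barriers are in electronic energy in the gas phase. Two further comparisons bring in other functionals. In the first of them, from B3LYP-D3(BJ)/def2-SVP to M06-2X/6-311+G(d,p)//B3LYP-D3(BJ)/def2-SVP the barrier, counted from the separated molecules, rises by 4.7 kcal/mol; both barriers are in electronic energy in the gas phase. In the second, from B3LYP-D3(BJ)/def2-SVP to ωB97X-D/def2-SVP//B3LYP-D3(BJ)/def2-SVP the barrier, counted from the separated molecules, rises by 5.1 kcal/mol; both barriers are in electronic energy in the gas phase.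

The medium comes last, with two continuum treatments for each of two solvents. For acetonitrile, at B3LYP-D3(BJ)/def2-SVP, in electronic energy, a conductor-like polarizable continuum model of acetonitrile in place of the gas phase moves the barrier, counted from the separated molecules, by 0.6 kcal/mol: the two values count as about the same. The second treatment of the same solvent runs alike: at B3LYP-D3(BJ)/def2-SVP, in electronic energy, the SMD (solvation model based on density) continuum model of acetonitrile in place of the gas phase moves the barrier, counted from the separated molecules, by 0.3 kcal/mol: the two values count as about the same. For toluene, at B3LYP-D3(BJ)/def2-SVP, in electronic energy, a conductor-like polarizable continuum model of toluene in place of the gas phase moves the barrier, counted from the separated molecules, by 0.4 kcal/mol: the two values count as about the same. The second treatment of toluene completes the set: at B3LYP-D3(BJ)/def2-SVP, in electronic energy, the SMD (solvation model based on density) continuum model of toluene in place of the gas phase moves the barrier, counted from the separated molecules, by 0.2 kcal/mol: the two values count as about the same.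

Where does the step lead? The path has a reaction energy of -32.5 kcal/mol at ωB97M-V/def2-TZVP//B3LYP-D3(BJ)/def2-SVP in the gas phase, in electronic energy, between the minima at the two ends of the path. The geometry's own method gives a reaction energy of -29.5 kcal/mol at B3LYP-D3(BJ)/def2-SVP in the gas phase, in electronic energy, between the minima at the two ends of the path.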